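`C[C@@H:1]([O:6]O)[CH2:9][O:8]N`

Straight from the drawing: C1 carries a methyl group, one hydrogen and a hydroperoxy group, bound through its inner oxygen O6, and the neighbouring C9 is a methylene carbon carrying an aminooxy group, bound through O8: `C[C@@H:1]([O:6]O)[CH2:9][O:8]N>>C[C@H:1]([O:8]N)[CH2:9][O:6]O`. A class here gathers steps in which the same bonds change; in this step two carbon-oxygen bonds form and two carbon-oxygen bonds break; its fellow members are steps that start from one molecule, from two public data sets, recomputed here. The class takes in which changing bonds share an atom and leaves out all else in a structure; in size the members go up to 9 non-hydrogen atoms. The reactant is one neutral open chain of three carbons, with the methyl carbon at one end and C9 at the other. Beyond O6 stands a second oxygen that ends in a hydrogen; beyond O8 stands a nitrogen with two hydrogens. C1 and C9 are bonded directly to each other, so each oxygen substituent sits one carbon away from the other reacting carbon. The step takes each of the two oxygens off its own carbon and puts it on the neighbour: C1-O6 breaks and C9-O6 forms; C9-O8 breaks and C1-O8 forms. At the saddle point the reacting atoms C1, O6, C9 and O8 make up a ring of four atoms. In the product C1 bears the aminooxy group and C9 the hydroperoxy group. Counted from the minimum at the reactant end of the path: electronic energies, gas phase, geometries from B3LYP-D3(BJ)/def2-SVP throughout. From B3LYP/def2-SVP to B3LYP-D3(BJ)/def2-SVP this step's barrier goes from 75.5 kcal/mol to 74.9 kcal/mol: by -0.6 kcal/mol. Its class, 127 steps computed alike, has a median of -0.3 kcal/mol for that change, with eight of ten from -0.6 kcal/mol to 0.0 kcal/mol: this step lies at the lower edge of that span. A small median move, -0.3 kcal/mol: the allowance is what to mind; the barrier at B3LYP-D3(BJ)/def2-SVP of a next step computed alike is estimated by its barrier at B3LYP/def2-SVP with the class's median added, give or take 0.3 kcal/mol: of the steps counted, eight of ten or more bear that out. With nothing added this step's barriers at B3LYP/def2-SVP and at B3LYP-D3(BJ)/def2-SVP lie 0.6 kcal/mol apart; once the median is added the distance is 0.3 kcal/mol (the sum: 75.2 kcal/mol): within the allowance. This step belongs to the 127 steps counted. On the same geometries the more reliable ωB97M-V/def2-TZVP gives this step a barrier of 82.7 kcal/mol.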